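Which bonds have to be made and broken in `C1CCC([C@@H:5]2[CH:8]=[CH:6][O:4]2)C1>>C1CCC(/[CH:5]=[CH:8]\[CH:6]=[O:4])C1`? As drawn, from left to right, this step is a four-electron ring opening of a 2H-oxete. O4-C5 breaks, and no new bond joins two atoms that are unbonded in the reactant. O4-C6 rises to a double bond, C8-C5 rises to a double bond, and C6-C8 drops to a single bond. The reactant is a four-membered ring of one oxygen and three carbons, with one double bond between two of the ring carbons. In it, C5 is a stereocentre carrying the cyclopentyl group and one hydrogen, while C6 and C8 carry one hydrogen each. The product is an open-chain enal with its aldehyde group at C6. Across the double bond between C5 and C8, the cyclopentyl group and the aldehyde group stand cis, as drawn. C5 is a stereocentre on the reactant side alone. By reaction energy is meant the difference between the reactant and the product, each at its lowest located minimum; one set of geometries, optimised at B3LYP-D3(BJ)/def2-SVP, serves both levels; electronic energies in the gas phase are used throughout. The reaction energy of this step is -26.7 kcal/mol at B3LYP-D3(BJ)/def2-SVP, -28.0 kcal/mol at B3LYP-D3(BJ)/def2-TZVP; the shift is -1.3 kcal/mol. Over 319 counted steps of this class, the shift has a median of -0.9 kcal/mol, eight of ten from -1.8 kcal/mol to -0.1 kcal/mol; this step, one of those counted, lies inside that span. For a further step of this class, the reaction energy at B3LYP-D3(BJ)/def2-TZVP is estimated as the one at B3LYP-D3(BJ)/def2-SVP less 0.9 kcal/mol, usually to within 0.9 kcal/mol, as far as that span reaches from the median; such a margin covers the move from one level to the other and says nothing of the error left at the second. Applied to this step, the rule turns -26.7 kcal/mol into -27.6 kcal/mol (less 0.9 kcal/mol), where B3LYP-D3(BJ)/def2-TZVP gives -28.0 kcal/mol; 0.4 kcal/mol apart, inside the margin.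

How often such an estimate holds was counted on some computed cases of the class; for further cases it may hold less often.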